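`COC(=O)[C:5]1=[C:3](C)[CH2:4][O:8][C:9](=O)[CH2:6]1>>COC(=O)[C:5]([C:3](C)=[CH2:4])=[CH2:6].O=[C:9]=[O:8]`

`C[C:3]1=[C:5](F)[CH2:6][C:9](=O)[O:8][CH2:4]1>>C[C:3]([C:5](F)=[CH2:6])=[CH2:4].O=[C:9]=[O:8]`

The two reactions shown share their class: either one, taken from left to right as drawn, is a retro-hetero-Diels-Alder loss of carbon dioxide from a 3,6-dihydro-2-pyranone to a diene.

In the methoxycarbonyl member and the fluoro member alike, the left-hand side is one molecule built on a six-membered ring, and the right-hand side is two molecules, a diene and carbon dioxide. The ring runs through C5, C3, C4, O8, C9 and C6, with C5 double-bonded to C3 and a carbonyl oxygen on C9. Two ring bonds are gone on the right-hand side: C6-C9 breaks and C4-O8 breaks. C9 and O8 belong to the carbon dioxide, where O8-C9 rises to a double bond. C6, C5, C3 and C4 make up the carbon chain of the diene: C6-C5 rises to a double bond, C3-C4 rises to a double bond, and C5-C3 drops to a single bond. The one group that is changed stands on C5: a methoxycarbonyl group in the methoxycarbonyl member, a fluoro group in the fluoro member. On the left-hand side, C5 is a ring carbon of the C5-C3 double bond and the neighbour of C6, an end of the broken C6-C9 bond. On the right-hand side, the group sits on the same atom, now an inner carbon of the diene, between the C6-C5 double bond and the C5-C3 single bond.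

Both reaction energies are defined alike: the difference between the separate, relaxed molecules of the two sides, with the left-hand side subtracted; the reaction energies compared are electronic ones, for the gas phase; reactants and products keep the structures optimised at B3LYP-D3(BJ)/def2-SVP, at whichever level their energy is computed; reaction energies are ranked with their signs, the more negative being the lower, and not ranked at 1.0 kcal/mol or less apart.

At M06-2X/def2-TZVP the methoxycarbonyl member shows a reaction energy of 5.1 kcal/mol, the fluoro member one of 0.7 kcal/mol; the fluoro member's reaction energy is the lower of the two, by 4.4 kcal/mol.

The methoxycarbonyl member has a reaction energy of 5.5 kcal/mol at ωB97M-V/def2-TZVP, the fluoro member one of 0.7 kcal/mol; the difference comes to 4.8 kcal/mol, and the lower value belongs to the fluoro member.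

The difference, the fluoro member's reaction energy less the methoxycarbonyl member's, is what a formal exchange would cost or give: the fluoro member's reaction forwards together with the methoxycarbonyl member's backwards.

As the level changes, the methoxycarbonyl member's reaction energy shifts by +0.4 kcal/mol, the fluoro member's by 0.0 kcal/mol; that takes the difference from -4.4 kcal/mol to -4.8 kcal/mol: a change of 0.4 kcal/mol.

In this class, where 387 pairs of 306 reactions are counted, signs aside, the median is 0.3 kcal/mol for a reaction energy's shift and 0.3 kcal/mol for a difference's change, and 0.6 kcal/mol bounds the change in eight pairs out of ten; 272 pairs can be ranked at M06-2X/def2-TZVP, and at ωB97M-V/def2-TZVP the ranking is unchanged in 255, reversed in none and lost, as too close, in 17; this pair was itself counted.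

For one more pair from the class, take the difference at ωB97M-V/def2-TZVP to be its value at M06-2X/def2-TZVP: within 0.6 kcal/mol of that value eight times out of ten; in 255 of the 272 ranked pairs the lower member stays the same; here the difference is no steadier than a single reaction energy, whose median shift is 0.3 kcal/mol against 0.3 kcal/mol; agreement between the two settings is counted; the accuracy of either level is a separate matter.

This pair's own difference changes by 0.4 kcal/mol between the two settings, within the rule's 0.6 kcal/mol; at M06-2X/def2-TZVP as at ωB97M-V/def2-TZVP, the lower reaction energy belongs to the fluoro member.

How often such an estimate holds was counted on some computed cases of the class; for further cases it may hold less often.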